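`[H]/[N:9]=[C:1](O)\[CH:3]=C(/N)O`

Three atoms make up the ring in which the bonds change at the saddle point: C1, C3 and N9. What has to be known about them? Take the starting structure `[H]/[N:9]=[C:1](O)\[CH:3]=C(/N)O`. There C1 bears a hydroxyl group, is doubly bonded to N9 and singly bonded to C3. In the product `[H]/[O+]=[C-:1]\[NH:9]/[CH:3]=C(\N)O` the nitrogen N9 stands between the two carbons. Reading one drawing against the other, C3-N9 forms and C1-C3 breaks. C1-N9 drops to a single bond, and the bond from C1 to its oxygen rises to a double bond. C3 thus passes from carbon to nitrogen, and C1 ends with a formal negative charge beside a positively charged oxygen.

How high is the saddle point of such a shift, and from where is the height counted? A convention has to stand before any energy is named: the level is B3LYP-D3(BJ)/def2-SVP in the gas phase and the energies are given in electronic energy, unless something else is named; a barrier is counted from the minimum at the reactant end of the path. The saddle point and the minima on both sides were optimised at that level only; each further level is a single point on those geometries.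

A sceptic then asks what the barrier owes to the level chosen. What does a change of level do to it? As for the single points at M06-2X/def2-TZVP, going from B3LYP-D3(BJ)/def2-SVP to M06-2X/def2-TZVP//B3LYP-D3(BJ)/def2-SVP, in electronic energy in the gas phase, moves the barrier, counted from the minimum at the reactant end of the path, by 0.5 kcal/mol, which counts as about the same. As for the single points at ωB97M-V/def2-TZVP, going from B3LYP-D3(BJ)/def2-SVP to ωB97M-V/def2-TZVP//B3LYP-D3(BJ)/def2-SVP, in electronic energy in the gas phase, moves the barrier, counted from the minimum at the reactant end of the path, by 0.5 kcal/mol, which counts as about the same.

With the shifts known, what are the barriers themselves? Taken in the same order of levels, with the saddle point and the minima on both sides kept as optimised at B3LYP-D3(BJ)/def2-SVP, the barrier in electronic energy above the minimum at the reactant end of the path in the gas phase comes to 89.5 kcal/mol at B3LYP-D3(BJ)/def2-SVP, 89.1 kcal/mol at M06-2X/def2-TZVP and 89.0 kcal/mol at ωB97M-V/def2-TZVP.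

What remains to ask is where the product end of the path lies relative to the reactant end. At the geometry's own level the computed answer is a 41.0 kcal/mol reaction energy in electronic energy between the minima at the two ends of the path at B3LYP-D3(BJ)/def2-SVP in the gas phase. The next level in the order yields a 39.7 kcal/mol reaction energy in electronic energy between the minima at the two ends of the path at M06-2X/def2-TZVP//B3LYP-D3(BJ)/def2-SVP in the gas phase. From the remaining level comes a 39.1 kcal/mol reaction energy in electronic energy between the minima at the two ends of the path at ωB97M-V/def2-TZVP//B3LYP-D3(BJ)/def2-SVP in the gas phase.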